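Take the bonds that have to be made and broken in this step, and name them by their atom labels as you read the drawing: `CCC(=O)[C:8]1=[C:7](C(=O)OC)[C@H:9]2O[C@@H:6]1[CH:5]=[CH:4]2>>CCC(=O)[C:8]#[C:7]C(=O)OC.o1[cH:9][cH:4][cH:5][cH:6]1`. As drawn, from left to right, this step is a retro-Diels-Alder loss of an alkyne from a 7-oxanorbornadiene to a furan. Which bonds are gone on the right-hand side? Two break: C9-C7 and C6-C8. Which bonds are new? Look for a bond between atoms that stand apart on the left, and you will find none.

What do you have on the left? One bicyclic molecule, with C9 and C6 as its bridgeheads. An oxygen atom bridges these two carbons. C4 and C5, joined by a double bond, link them as well, and C7 and C8, joined by a second double bond, link them too. What sits on those atoms? C7 bears a methyl ester group. C8 bears a propanoyl group, with the ketone carbonyl carbon attached directly to C8 and an ethyl group beyond it. C9, C6, C4 and C5 each bear one hydrogen.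

What do you have on the right? Two molecules. One is furan, and its ring has five members: one oxygen and four carbons. The bridging oxygen of the left-hand molecule is the ring oxygen here, bonded to C9 and C6. The other molecule is an open-chain alkyne, built on C7 and C8.

Now read the carbon-carbon bonds in those two products. C8-C7 rises to a triple bond. C9-C4 rises to a double bond, and C5-C6 rises to a double bond as well. C4-C5 drops to a single bond.

All energies are electronic energies in the gas phase; reaction energies are differences between the separate, relaxed molecules of the two sides; the geometries come from B3LYP-D3(BJ)/def2-SVP and stay the same at both levels. For this step the calculation gives a reaction energy of 21.8 kcal/mol at B3LYP-D3(BJ)/def2-SVP and of 15.7 kcal/mol at B3LYP-D3(BJ)/def2-TZVP: the reaction energy shifts by -6.1 kcal/mol. Over 242 counted steps of this class, the same change of level shifts the reaction energy by -4.5 kcal/mol in the median, by -6.1 kcal/mol to -3.8 kcal/mol in eight of ten; this step is among those counted and lies at the lower end of that span. With a further step of this class in hand, the estimate of the reaction energy at B3LYP-D3(BJ)/def2-TZVP is the value at B3LYP-D3(BJ)/def2-SVP less 4.5 kcal/mol, with a margin of 1.6 kcal/mol (how far the span above reaches from its median); what the margin covers is the shift's spread among the counted steps, not the error of either level. This step by the rule: 21.8 kcal/mol less 4.5 kcal/mol comes to 17.3 kcal/mol; at B3LYP-D3(BJ)/def2-TZVP the calculation gives 15.7 kcal/mol, a gap of 1.6 kcal/mol, inside the margin. With the geometries unchanged, a better level, ωB97M-V/def2-TZVP, gives this step a reaction energy of +23.2 kcal/mol.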